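`NO[C:4]1([NH2:7])C[CH2:2]1.[NH:1]=[CH2:5]`

An amino group and an aminooxy group sit on C4, a carbon of a cyclopropane ring, and C2, a ring methylene, stands next to it. The amino nitrogen is N7, and H7 is one of its two hydrogens. The third ring atom is a further methylene that carries no label. The partner is methanimine: C5 is its methylene end and N1 its nitrogen, which bears one hydrogen, and a double bond joins the two. This step is drawn as `NO[C:4]1([NH2:7])C[CH2:2]1.[NH:1]=[CH2:5]>>[H]/[N:7]=[C:4](\C[CH2:2][CH2:5][NH2:1])ON`. By its class are meant the steps of two public data sets, computed anew, that share its pattern of bonds formed, broken and changed in order between the same elements.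

Which ring bond is touched? C2-C4 breaks, and the ring opens there. The two bonds to the unlabelled methylene stay in place, and the aminooxy group stands on C4 on both sides of the arrow.

Where does C2 find its new partner? C5-C2 forms, joining the ring methylene to the methylene end of the imine.

What becomes of H7? N7-H7 breaks and N1-H7 forms, and H7 passes from the amino nitrogen to the imine nitrogen.

What happens to the two bonds between carbon and nitrogen? C4-N7 rises to a double bond, and C5-N1 drops to a single bond.

What do the reacting atoms form at the saddle point? C2, C4, N7, H7, N1 and C5 form a ring of six atoms there.

What is new in the product? It has no ring: a chain of three methylenes links C4 to N1, now an amino group with two hydrogens, and N7 on C4 bears one hydrogen.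

Barriers from the separated molecules, in electronic energy, in the gas phase, on geometries optimised at B3LYP-D3(BJ)/def2-SVP. At B3LYP/def2-SVP this step's barrier is 37.3 kcal/mol, at B3LYP-D3(BJ)/def2-SVP 30.8 kcal/mol: a move by -6.5 kcal/mol. The class's own record, 88 steps computed alike: a median move of -7.2 kcal/mol, eight of ten from -8.4 kcal/mol to -5.7 kcal/mol: this step lies inside that span. For a next step of this class computed alike: add the class's median to the barrier at B3LYP/def2-SVP and allow for 1.5 kcal/mol: in eight of ten or more of these steps the sum lay that near the barrier at B3LYP-D3(BJ)/def2-SVP. For this step the sum is 30.1 kcal/mol and the barrier at B3LYP-D3(BJ)/def2-SVP 30.8 kcal/mol: 0.7 kcal/mol apart, within the allowance; without the median added the miss is 6.5 kcal/mol; this step is one of the 88 steps counted.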